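How can `C/[N+:9]([CH2-:5])=[CH:7]/[C:2](C)=O` and `N#CC[C:3]#[CH:1]` join into a ring, and how high is the barrier on each way?

In the first structure, N9 carries a methyl group and a formal positive charge and stands between two carbons. C5 is a bare methylene end with the formal negative charge. C7 is drawn with a double bond to N9 and bears one hydrogen and an acetyl group, whose carbonyl carbon is C2. In the second structure, C1 is the terminal carbon of the triple bond and bears a hydrogen, while C3 bears the cyanomethyl group, with its cyano group one carbon away. Each end of the first structure can meet either end of the triple bond, and this gives the fork.

The path named substituted carbon at substituted carbon is `C/[N+:9]([CH2-:5])=[CH:7]/[C:2](C)=O.N#CC[C:3]#[CH:1]>>C[N:9]1[CH2:5][CH:1]=[C:3](CC#N)[C@H:7]1[C:2](C)=O`. Its two new bonds are C7-C3 and C5-C1, and its product is `C[C:2](=O)[C@@H:7]1[C:3](CC#N)=[CH:1][CH2:5][N:9]1C`. Walking round that ring from N9, one meets C5, C1, C3 and C7. The path named substituted carbon at unsubstituted carbon is `C/[N+:9]([CH2-:5])=[CH:7]/[C:2](C)=O.N#CC[C:3]#[CH:1]>>C[N:9]1[CH2:5][C:3](CC#N)=[CH:1][C@H:7]1[C:2](C)=O`. Its two new bonds are C7-C1 and C5-C3, and its product is `C[C:2](=O)[C@@H:7]1[CH:1]=[C:3](CC#N)[CH2:5][N:9]1C`. Walking round this ring from N9, one meets C5, C3, C1 and C7. Both products have a five-membered ring. In both, the triple bond between C1 and C3 has become a double bond in the ring, and the link from N9 to C7 is drawn single. The acetyl and cyanomethyl groups stand on neighbouring ring carbons in the product of the former path, and C1 stands between their carbons in the product of the latter.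

From the structures one would expect C5 to be the nucleophilic end of its molecule. One would expect the acetyl group to pull density away from C7 and to dull that end. The cyanomethyl group was thought to be only a weak inductive withdrawer. The forecaster reasoned that the terminal carbon C1 would be the open end of the triple bond with the larger accepting orbital coefficient. It reasoned that C5 should reach C1 and that C7 should reach C3. The forecaster thought that the rival path would put C5 on the internal C3 with a weaker forming bond. The forecaster expected that the substituted carbon at substituted carbon path would have the lower barrier.

Here the level is ωB97M-V/def2-TZVP//B3LYP-D3(BJ)/def2-SVP in the gas phase, energies are told in electronic energy and a barrier is measured from the separated molecules, save where something else is named. Concerning the two barriers, the blind forecast that the substituted carbon at substituted carbon path would have the lower barrier does not hold: the barrier in electronic energy above the separated molecules at ωB97M-V/def2-TZVP//B3LYP-D3(BJ)/def2-SVP in the gas phase on the substituted carbon at substituted carbon path, 2.8 kcal/mol, and that on the substituted carbon at unsubstituted carbon path, 3.5 kcal/mol, are about the same. Set side by side in the calculation, the barrier in electronic energy above the separated molecules at ωB97M-V/def2-TZVP//B3LYP-D3(BJ)/def2-SVP in the gas phase of the substituted carbon at unsubstituted carbon path and that of the substituted carbon at substituted carbon path lie 0.7 kcal/mol apart, which counts as about the same. The substituted carbon at substituted carbon path and the substituted carbon at unsubstituted carbon path lie too close to name a winner.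

How far has each path come at its transition state? For this question, the bond orders are of Wiberg's kind, in the IAO basis and the charges are IAO charges, at B3LYP-D3(BJ)/def2-SVP. The transition state is early in both paths. Both transition states are s-cis, with the oxygen of the carbonyl group on C7 on the same side of its bond to C7 as the double bond from C7 to N9. Now the two new bonds, path by path. C7-C3 has made 18% of its change in bond order at the transition state of the substituted carbon at substituted carbon path, and C5-C1 has made 28% of its change in bond order. C7-C1 has made 20% of its change in bond order at the transition state of the substituted carbon at unsubstituted carbon path, and C5-C3 has made 26% of its change in bond order.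

The charges on the carbons of the former triple bond come next. The optimised structure of the one path has a charge of -0.06 e on C3 at the transition state of the substituted carbon at substituted carbon path beside a charge of -0.23 e on C1. That of the other has a charge of -0.07 e on C3 at the transition state of the substituted carbon at unsubstituted carbon path beside a charge of -0.22 e on C1. On the other molecule, the two paths are about the same in the charge on C7 and the charge on C5, all at the transition state.

Two energies remain. Turning to the two products, the reaction energy in electronic energy between the separate, relaxed molecules of the two sides at ωB97M-V/def2-TZVP//B3LYP-D3(BJ)/def2-SVP in the gas phase on the substituted carbon at substituted carbon path, -75.8 kcal/mol, is lower than that on the substituted carbon at unsubstituted carbon path, -74.3 kcal/mol. Finally, for the method that supplied the geometries, the barrier in electronic energy above the separated molecules at B3LYP-D3(BJ)/def2-SVP in the gas phase on the substituted carbon at unsubstituted carbon path, 0.4 kcal/mol, is higher than that on the substituted carbon at substituted carbon path, -0.9 kcal/mol.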